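The drawing puts a methyl group at one end of an open carbon chain and a terminal methylene group at the other: `Fc1ccccc1[C:8](=[CH:3]/[CH:9]=[CH2:1])/[CH:7]=[CH:10]\[CH3:6]>>Fc1ccccc1[C:8](/[CH:3]=[CH:9]\[CH3:1])=[CH:7]/[CH:10]=[CH2:6]`. The step drawn here, read from left to right, is a [1,7]-sigmatropic hydrogen shift. The reactant is a conjugated triene whose seven chain carbons run C1, C9, C3, C8, C7, C10, C6. C1 is the terminal methylene carbon and bears two hydrogens. C6 is the methyl carbon and bears three hydrogens, of which the one that moves is called H6. Neither end of the chain carries a substituent beyond these hydrogens. C9, C3, C7 and C10 each bear one hydrogen. The one substituent on the chain stands on C8, the fourth carbon counted from either end: a phenyl ring with a fluorine on the ring carbon next to the point of attachment. The reactant has its three double bonds between C1 and C9, between C3 and C8, and between C7 and C10. In the step, H6-C6 breaks and H6-C1 forms, so H6 passes from the methyl carbon to the methylene carbon at the other end of the chain. C9-C1, C8-C3 and C10-C7 each drop to a single bond. C3-C9, C7-C8 and C6-C10 each rise to a double bond. In the product, C1 is a new methyl carbon bearing the former H6, and C6 is a new terminal methylene carbon. The plain structure of the product is that of the reactant, so the two sides of the step are one compound with its labels exchanged. Counted from the reactant at its lowest located minimum: electronic energies, gas phase, geometries from B3LYP-D3(BJ)/def2-SVP throughout. 25.7 kcal/mol at M06-2X/def2-TZVP, 27.4 kcal/mol at ωB97M-V/def2-TZVP: this step's barrier moves by +1.7 kcal/mol between the two. Of its class 210 steps are computed alike: for them that move has a median of +1.3 kcal/mol, and eight of ten lie between +0.7 kcal/mol and +1.8 kcal/mol: this step lies inside that span. The barrier at M06-2X/def2-TZVP with the class's median added came within 0.6 kcal/mol of the barrier at ωB97M-V/def2-TZVP in eight of ten or more of these steps: allow for as much on a next step of the class. On this step itself 25.7 kcal/mol with the median added gives 27.0 kcal/mol, 0.4 kcal/mol from the 27.4 kcal/mol at ωB97M-V/def2-TZVP: within that allowance; with nothing added the two barriers lie 1.7 kcal/mol apart; this step is one of the 210 steps counted.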